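The forecaster could see the structures, the bonds that change, the level and the medium. It could see no number of the calculation. So I start from the same drawing: `[CH2:4]=[N+:7]=[N-:1].COC(=O)O[C:8]1=[CH:3]CCCC1>>COC(=O)O[C@:8]12CCCC[C@H:3]1[N:1]=[N:7][CH2:4]2`.

As drawn, from left to right, this step is a 1,3-dipolar cycloaddition of a diazo compound to an alkene.

Partner A is `[CH2:4]=[N+:7]=[N-:1]`, which bears N1, C4 and N7, and partner B is `COC(=O)O[C:8]1=[CH:3]CCCC1`, which bears C3 and C8.

I read partner A as a chain of three atoms: C4, N7, N1. N7 bears the formal plus and N1 the formal minus. Partner B has a ring of six carbons with a double bond between C8 and C3. C8 carries the oxygen of the carbonate group. C3 carries one hydrogen. Two bonds form: C4-C8 and N1-C3. C8-C3 drops to a single bond. C4-N7 drops to a single bond. A new ring of five atoms closes: C3, C8, C4, N7 and N1. I commit to that reading and move on.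

Now the forecast. The forecaster reasoned that partner A was a nucleophilic dipole. It thought that the carbonate oxygen donated into the alkene of partner B. The forecaster argued that this mismatch would raise the barrier. It expected the three substituents on the alkene to impede approach as well. The forecaster concluded with a figure for the barrier above the complex of the two partners.

Then the lengths. The forecaster reasoned that C4-C8 would carry the main nucleophilic thrust. It expected C4-C8 to be somewhat shorter than N1-C3 at the transition state. It assumed that both lengths would be typical of this kind of addition.

Then the look of the transition state. The forecaster reasoned that the step would be exergonic. It reasoned that the forming bonds would still be long. It concluded that the transition state would be central.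

That is the forecast. I turn to the calculation.

Along the path the bonds change in one stage. The saddle point has a single imaginary frequency of 484i cm-1. I look at the two forming bonds there, one at a time. The structure shows C4-C8 measuring 2.18 Å at the transition state.

The forecast of 2.20 Å for C4-C8 came out 0.02 Å too long, which counts as a hit.

On the nitrogen side of the forming ring I find N1-C3 measuring 2.31 Å.

The forecast of 2.40 Å for N1-C3 came out 0.09 Å too long, which counts as a hit.

The finished ring has C4-C8 measuring 1.53 Å at the product end of the path and N1-C3 measuring 1.49 Å.

How far have the bonds come at the saddle point? I need a yardstick for that. The bond orders are of Wiberg's kind, in the IAO basis and the charges are IAO charges, at B3LYP-D3(BJ)/def2-SVP. The new bonds show C4-C8 with a bond order of 0.37 at the transition state and N1-C3 with a bond order of 0.30. The old bonds show C4-N7 with a bond order of 1.29, C8-C3 with a bond order of 1.52 and N7-N1 with a bond order of 2.27. C4-C8 has made 37% of its change in bond order, and N1-C3 has made 31% of its change in bond order. On average the two forming bonds stand at 34% of their change in bond order.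

The blind forecast that the transition state would be central does not hold: the transition state is early.

Next, the energies. Here the level is ωB97M-V/def2-TZVP//B3LYP-D3(BJ)/def2-SVP in the gas phase, energies are told in free energy (harmonic, 1 M) and a barrier is measured from the complex of the two partners, save where something else is named. Reshaping the dipole costs 20.7 kcal/mol of electronic energy to distort partner A into its transition-state shape at B3LYP-D3(BJ)/def2-SVP in the gas phase. The ring partner needs 11.1 kcal/mol of electronic energy to distort partner B into its transition-state shape at B3LYP-D3(BJ)/def2-SVP in the gas phase. Against both stands an electronic interaction energy of -15.3 kcal/mol between the two distorted partners at the transition state at B3LYP-D3(BJ)/def2-SVP in the gas phase. Now the orbitals: the gap from the HOMO of partner A to the LUMO of partner B at B3LYP-D3(BJ)/def2-SVP, 6.4 eV, is larger than the gap from the HOMO of partner B to the LUMO of partner A at B3LYP-D3(BJ)/def2-SVP, 5.2 eV. As for the charge, partner A has given up 0.08 e of charge at the transition state, and partner B has taken up 0.08 e of charge at the transition state.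

I fix the end of the path. The step carries a -25.2 kcal/mol reaction energy at ωB97M-V/def2-TZVP//B3LYP-D3(BJ)/def2-SVP in the gas phase, in free energy (harmonic, 1 M), between the minima at the two ends of the path.

One question remains: how high is the climb?

Level after level on the same structures (the saddle point and the minima on both sides, from B3LYP-D3(BJ)/def2-SVP), the barrier in free energy (harmonic, 1 M) above the complex of the two partners in the gas phase reads 27.1 kcal/mol at B3LYP-D3(BJ)/def2-SVP, 27.8 kcal/mol at B3LYP-D3(BJ)/def2-TZVP, 29.7 kcal/mol at M06-2X/def2-TZVP, 30.6 kcal/mol at ωB97X-D/def2-TZVP and 28.3 kcal/mol at ωB97M-V/def2-TZVP.

The blind forecast of 24.0 kcal/mol for the barrier in free energy (harmonic, 1 M) above the complex of the two partners at ωB97M-V/def2-TZVP//B3LYP-D3(BJ)/def2-SVP in the gas phase came out 4.3 kcal/mol too low.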